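What could the forecaster see, and what was hidden? It could see the drawn structures, the bonds that change, and the question asked. It saw no number. The drawn reaction is `[CH:1]#[N+:3][CH2-:4].COC(=O)[C:8](CO)=[CH2:2]>>COC(=O)[C@@:8]1(CO)[CH2:4][N:3]=[CH:1][CH2:2]1`. To name the two molecules: partner A is `[CH:1]#[N+:3][CH2-:4]`, which bears C1, N3 and C4, and partner B is `[CH2:2]=[C:8](CO)C(=O)OC`, which bears C2 and C8. In partner A the nitrogen N3 carries a formal positive charge and the methylene C4 a formal negative one. In partner B the carbon C8 bears the ester group and the hydroxymethyl group, and C2 is a plain methylene end. The product `COC(=O)[C@:8]1(CO)[CH2:2][CH:1]=[N:3][CH2:4]1` contains a five-membered ring. C1-C2 forms and C4-C8 forms.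

From these structures the forecaster reasoned that the three-atom partner would be very reactive. Its anionic end was thought to be a strong nucleophile, and the ester group was thought to make the alkene a good acceptor. It therefore expected a small climb out of the complex of the two partners. The forecaster argued that attraction between the partners would pull that complex down, and that this would add something to the climb counted from it. With such reactivity the saddle point should come early, with both new bonds still long. The forecaster judged that the bond to the unsubstituted methylene C2 should be the shorter of the two. The bond to C8 was expected to be the longer one, since C8 carries two groups.

What has to be known to begin with? The geometry of the saddle point, in which the ester carbonyl group is s-trans to the reacting double bond beside it. How close are C1 and C2 there? The optimised structure shows a C1-C2 distance of 2.29 Å at the transition state. On that distance, the forecast of 2.25 Å for C1-C2 is 0.04 Å shorter than the calculated value and counts as a hit. And the other pair of carbons? Here the structure has a C4-C8 distance of 2.72 Å. The forecast of 2.70 Å for C4-C8 is 0.02 Å shorter than the calculated value and counts as a hit. For scale, the ring once closed has a C1-C2 distance of 1.51 Å at the product end of the path and a C4-C8 distance of 1.57 Å.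

Distances alone do not say how much bonding exists, and a definition is needed for that: by bond order is meant the Wiberg bond order in the IAO basis, by charge the IAO charge, at B3LYP-D3(BJ)/def2-SVP. How far has each new bond come on this count? For one, C1-C2 has covered 26% of the way to its product bond order at the transition state. For the other, C4-C8 has covered 13% of the way to its product bond order. Averaging is the next step: on average the two forming bonds stand at 20% of their change in bond order. Where on the path does the saddle point then stand? The blind forecast that the transition state would be early holds: the saddle point is early.

What does it cost the partners to reach this geometry? An energy needs a convention, said once: what follows is electronic energy at PBE0-D3(BJ)/def2-TZVP on geometries from B3LYP-D3(BJ)/def2-SVP in the gas phase wherever nothing else is named, with each barrier counted from the complex of the two partners. Bending the molecules into shape is one part, and the electronic distortion energy of partner B at B3LYP-D3(BJ)/def2-SVP in the gas phase, 3.7 kcal/mol, is smaller than that of partner A, 6.6 kcal/mol. Against that cost the calculation sets an electronic interaction energy of -16.0 kcal/mol between the two distorted partners at the transition state at B3LYP-D3(BJ)/def2-SVP in the gas phase. Where does the path end? At its far side lies a reaction energy in electronic energy between the minima at the two ends of the path at PBE0-D3(BJ)/def2-TZVP//B3LYP-D3(BJ)/def2-SVP in the gas phase that comes to -72.2 kcal/mol. How high is the climb itself? The computed answer is a barrier in electronic energy above the complex of the two partners at PBE0-D3(BJ)/def2-TZVP//B3LYP-D3(BJ)/def2-SVP in the gas phase that comes to 2.1 kcal/mol. Set beside this number, the blind forecast of 7.5 kcal/mol for the barrier in electronic energy above the complex of the two partners at PBE0-D3(BJ)/def2-TZVP//B3LYP-D3(BJ)/def2-SVP in the gas phase lies 5.4 kcal/mol over the calculated value.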